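`COC(=O)c1ccc(-[n:4]2[n:1][c:7](C)[o:2][c:6]2=O)cc1`

Which bonds have to be made and which broken among C7, O2, N4 and C6 in the reaction `COC(=O)c1ccc(-[n:4]2[n:1][c:7](C)[o:2][c:6]2=O)cc1>>COC(=O)c1ccc([N-:4][N+:1]#[C:7]C)cc1.O=[C:6]=[O:2]`?

As drawn, from left to right, this step is a loss of carbon dioxide from a 1,3,4-oxadiazol-2(3H)-one to a nitrile imine.

What does the starting molecule hold at these atoms? `COC(=O)c1ccc(-[n:4]2[n:1][c:7](C)[o:2][c:6]2=O)cc1` contains a five-membered ring of N4, N1, C7, O2 and C6. N4 is bonded to N1, to C6 and to a benzene ring, and that benzene ring carries an ester group in the position para to N4. N1 carries no group beyond its two ring neighbours. C7 bears a methyl group, is drawn with a double bond to N1 and has a single bond to O2. C6 bears a carbonyl oxygen and has single bonds to O2 and N4. None of the five ring atoms bears hydrogen.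

Which bonds are lost? Two bonds break, C7-O2 and N4-C6. Both lie in the ring, and they are the only links between the unit of C6, O2 and the carbonyl oxygen and the rest of the molecule. No bond forms between atoms that were apart in the starting molecule.

What is new in the products? C7-N1 rises to a triple bond, and C6-O2 rises to a double bond. C6 now has two double bonds, one to O2 and one to the carbonyl oxygen, and these three atoms make up `O=C=O`. The other product, `C[C:7]#[N+:1][N-:4]c1ccc(C(=O)OC)cc1`, is an open chain. In it N1 bears a formal positive charge and N4 a formal negative charge, with the benzene ring and its ester group on N4 and the methyl group on C7.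

Counted from the reactant at its lowest located minimum; in this class one molecule passes through the saddle point; all at B3LYP-D3(BJ)/def2-SVP in the gas phase, the geometries and harmonic frequencies too. The energy that vibrations keep at absolute zero, the zero-point energy, differs between starting point and saddle point: that difference is added. 53.5 kcal/mol in electronic energy, 49.9 kcal/mol with zero-point energy: a correction of -3.6 kcal/mol. Four in five of 83 counted reactions of the class show a correction from -3.6 kcal/mol to -3.0 kcal/mol, median -3.3 kcal/mol. A margin of 0.3 kcal/mol around the electronic barrier less 3.3 kcal/mol took in at least four in five of these reactions: keep it for a further reaction. 53.5 kcal/mol less 3.3 kcal/mol leaves 50.2 kcal/mol; computed: 49.9 kcal/mol; the gap, 0.3 kcal/mol, lies inside the margin.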